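Notes to self on the step from `C[c:8]1[cH:6][c:3](C(C)(C)N)o[n:7]1` to `CC1=CC2(C(C)(C)N)ON12`.

What the forecaster could see: the two structures, the list of bonds that change, the level and the medium. What it could not see: any energy, any length, any bond order.

Reading the drawings myself. The reactant is a five-membered ring holding an oxygen, N7, C8, C6 and C3. C3 carries the carbon with two methyl groups and the amino group, and C8 carries a methyl group. In the product C3-N7 forms across the ring, so the oxygen, C3 and N7 now make a three-membered ring, and it shares the C3-N7 edge with a four-membered ring made of C3, N7, C8 and C6. The labelled reaction is `CC(C)(N)[c:3]1o[n:7][c:8](C)[cH:6]1>>CC(C)(N)[C:3]12O[N:7]1[C:8](C)=[CH:6]2`.

Now the forecast. The forecaster reasoned that the delocalization of the five-membered ring would be given up entirely. It reasoned that the product should be very high in energy, since two small rings are made at once and share one edge. The forecaster thought that the substituents on C3 and C8 would offer no help to the new bond. The forecaster concluded that the barrier should lie above what pericyclic steps usually cost. Since the product was expected to be so high, the forecaster inferred that the transition state should resemble it and come late. The forecaster pictured a C3-N7 distance at the saddle point that would already be contracted toward the single-bond value.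

Then the calculation, starting with geometry. The optimised saddle point has C3-N7 at 1.90 Å at the transition state, against C3-N7 at 1.45 Å at the product end of the path. The blind forecast of 1.80 Å for C3-N7 at the transition state came out 0.10 Å too short, which counts as a hit. The mode that carries the molecule over the top has a single imaginary frequency of 700i cm-1, and along the path the bonds change in one stage.

Next question: how far has the bonding come at that point? A convention to fix beforehand: charges are IAO charges and bond orders are Wiberg bond orders in the IAO basis, at B3LYP-D3(BJ)/def2-SVP. The new bond shows a bond order of 0.40 for C3-N7 at the transition state, and C3-N7 stands at 33% of its change in bond order. Around the ring I find a bond order of 0.99 for C3-C6, a bond order of 1.65 for C8-C6 and a bond order of 1.14 for C8-N7. The charges at the two ends of the new bond are worth keeping in pairs. For carbon there is C3 with a charge of 0.20 e at the reactant end of the path and C3 with a charge of 0.44 e at the transition state. For nitrogen there is N7 with a charge of -0.15 e at the reactant end of the path and N7 with a charge of -0.31 e at the transition state. On the position of the saddle point along the path, the blind forecast that the transition state would be late does not hold: the saddle point is early.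

Finally the energies. Convention for these: what follows is electronic energy at ωB97M-V/def2-TZVP on geometries from B3LYP-D3(BJ)/def2-SVP in the gas phase wherever nothing else is named, with each barrier counted from the minimum at the reactant end of the path. The two minima are separated by a reaction energy of 68.1 kcal/mol in electronic energy between the minima at the two ends of the path at ωB97M-V/def2-TZVP//B3LYP-D3(BJ)/def2-SVP in the gas phase. Getting over the saddle point takes a barrier in electronic energy above the minimum at the reactant end of the path at ωB97M-V/def2-TZVP//B3LYP-D3(BJ)/def2-SVP in the gas phase that comes to 91.8 kcal/mol. As for that height, the blind forecast of 65.0 kcal/mol for the barrier in electronic energy above the minimum at the reactant end of the path at ωB97M-V/def2-TZVP//B3LYP-D3(BJ)/def2-SVP in the gas phase came out 26.8 kcal/mol too low.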